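`CO[CH:9]=[CH2:6].Fc1cc(F)cc([C:7](=[O:4])[O:1][OH:5])c1`

C9 carries a methoxy group and is double-bonded to C6, a methylene end. On the other partner, C7 bears a ring with two fluorine atoms, a double bond to O4 and a single bond to O1. O1 is bonded to O5, and O5 carries H5. The step as drawn is `CO[CH:9]=[CH2:6].Fc1cc(F)cc([C:7](=[O:4])[O:1][OH:5])c1>>CO[C@H:9]1[CH2:6][O:5]1.Fc1cc(F)cc([C:7]([OH:4])=[O:1])c1`. The step drawn here, read from left to right, is an epoxidation of an alkene by a peracid (the Prilezhaev reaction). What must happen at O5? C6-O5, C9-O5 and H5-O4 form, and O5-H5 and O5-O1 break. The drawing alone gives neither an order nor a height.

The forecaster reasoned that the methoxy group would push lone-pair density into the double bond. It reasoned that the two fluorine atoms would make O5 more electrophilic, and it expected both effects to lower the barrier. The forecaster pictured C6 as the nucleophilic end, so it expected O5 to attach there first. It argued that C6-O5 should change before O5-H5. The forecaster judged that the carbon-oxygen bonds would be partly formed at the saddle point, and it concluded that the transition state would be central. It expected a single saddle point with no intermediate, and it thought the lag of the proton would give the path two stages.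

All of that needs checking against the calculation. The setting, unless another is named: electronic energy, B3LYP-D3(BJ)/def2-SVP, the gas phase, with a barrier measured from the complex of the two partners. By bond order is meant the Wiberg bond order in the IAO basis, by charge the IAO charge.

Where does O5 stand relative to C6, C9, H5 and O1? 26% into the stretch of the path in which the bonds change, the electronic energy at B3LYP-D3(BJ)/def2-SVP in the gas phase stands at 15.9 kcal/mol above the complex of the two partners; C6-O5 is 2.03 Å long (bond order 0.34), C9-O5 is 2.42 Å long (0.13), H5-O4 is 1.69 Å long (0.13), O5-H5 is 1.00 Å long (0.73), O5-O1 is 1.80 Å long (0.54). And where exactly is the saddle point? The transition state is reached at 27% of the stretch of the path in which the bonds change. The blind forecast that the transition state would be central does not hold: early or late is judged here by the bond orders: on average the several forming and breaking bonds have come 23% of their way at the transition state (early under 40%, late over 60%), which makes it early; the place on the way, in per cent of the stretch, is a second measure. Is C6-O5 really further along than C9-O5 there? At the transition state, C6-O5 is further along than C9-O5.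

How high is this saddle point? One answer is a barrier of 25.0 kcal/mol above the complex of the two partners, in electronic energy at ωB97M-V/def2-TZVP//B3LYP-D3(BJ)/def2-SVP in the gas phase. The path itself has a barrier of 15.9 kcal/mol above the complex of the two partners, in electronic energy at B3LYP-D3(BJ)/def2-SVP in the gas phase. The blind forecast of 13.0 kcal/mol for the barrier in electronic energy above the complex of the two partners at B3LYP-D3(BJ)/def2-SVP in the gas phase lies 2.9 kcal/mol under the calculated value.

In what sequence do C6-O5 and O5-H5 change? The blind forecast that C6-O5 would change before O5-H5 along the path holds: along the path O5-H5 lags behind C6-O5. Can that be pinned down for C6-O5? C6-O5 is half changed at 34% of the stretch of the path in which the bonds change. And for O5-H5? O5-H5 is half changed at 78% of that stretch. What of O5-O1, the peroxide bond? O5-O1 is half changed at 29% of that stretch. And the second new bond to O5, C9-O5? C9-O5 is half changed at 77% of that stretch. Do O5-H5 and H5-O4 go as a pair? Along the path H5-O4 and O5-H5 change together. And the shape of the whole change, one stage or two? The blind forecast that the path would run in two stages does not hold: along the path the bonds change in one stage.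

And what of O5-O1 and C9-O5 further along the path? 73% into the stretch of the path in which the bonds change, the electronic energy at B3LYP-D3(BJ)/def2-SVP in the gas phase stands at 5.6 kcal/mol below the complex of the two partners; C6-O5 is 1.42 Å long (bond order 0.93), C9-O5 is 2.02 Å long (0.39), H5-O4 is 1.47 Å long (0.30), O5-H5 is 1.12 Å long (0.56), O5-O1 is 2.31 Å long (0.05). The point at 73% of that stretch is not the path's end: its energy stands 49.2 kcal/mol above the minimum at the product end of the path. The calculation gives a reaction energy that comes to -54.8 kcal/mol between the minima at the two ends of the path, in electronic energy at B3LYP-D3(BJ)/def2-SVP in the gas phase.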